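Start with what sits on the reacting atoms, as drawn: `CC(=O)N(C)[CH2:5][CH2:9][Se@@:4](C)=[O:2]>>CC(=O)N(C)[CH:5]=[CH2:9].C[Se:4][OH:2]`. The step drawn here, read from left to right, is a selenoxide syn elimination.

The reactant has a two-carbon chain with a heteroatom on each end: C5 carries the amide nitrogen, and C9 carries Se4. That nitrogen has three substituents: C5, a methyl group and an acetyl group. The acetyl carbonyl is drawn the same on both sides of the arrow. C5 has two hydrogens. H5 is the one that moves, and the other stays on C5. C9 is a methylene group, bonded to C5 and Se4, and both of its hydrogens stay on it. Se4 bears three groups: C9, a methyl group and O2, which is drawn doubly bonded to it. The drawing gives Se4 a defined configuration. No formal charge appears on any of the three species.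

The reacting atoms are linked in a row: H5 to C5, C5 to C9, C9 to Se4, Se4 to O2. H5 and O2 are the two ends of that row, and they are the pair that becomes bonded. The arrow has one molecule on its left and two on its right.

One bond forms: H5-O2. Two bonds break: H5-C5 and C9-Se4. C5-C9 rises to a double bond, and Se4-O2 drops to a single bond.

On the right, `[CH2:9]=[CH:5]N(C)C(C)=O` has the new carbon-carbon double bond. C5 now bears the amide nitrogen and one hydrogen, and C9 is a terminal methylene group. The second product, `C[Se:4][OH:2]`, has a new hydroxyl group on selenium: Se4 bears its methyl group and O2, and O2 bears the former H5.

In this class one molecule passes through the saddle point; level, geometries and harmonic frequencies: B3LYP-D3(BJ)/def2-SVP; an ideal gas, 298.15 K, 1 atm; barriers count from the reactant at its lowest located minimum. A Gibbs free energy of activation adds to the electronic barrier the changes in zero-point energy, thermal enthalpy and, times minus the temperature, entropy. 18.0 kcal/mol in electronic energy, 14.7 kcal/mol in free energy: a correction of -3.3 kcal/mol. 69 reactions of the class are counted: their median correction is -3.6 kcal/mol, and four of five run from -4.3 kcal/mol to -3.0 kcal/mol; here it lies inside that range. Among these reactions a correction of -3.6 kcal/mol brought the electronic barrier to the one in free energy, within a margin of 0.7 kcal/mol, in at least four cases in five. Here: 18.0 kcal/mol less 3.6 kcal/mol leaves 14.4 kcal/mol, against 14.7 kcal/mol computed: 0.3 kcal/mol apart, inside the margin.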